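Read the left side of `C/[C:8](=[N:4]\C1CC1)[N-:9][N+:3]#[C:1]C(F)F>>C[c:8]1[n:4](C2CC2)[c:1](C(F)F)[n:3][n:9]1`: C8 carries a methyl group, N4 carries a cyclopropyl ring and C1 carries a difluoromethyl group. N9 bears the formal negative charge, N3 bears the formal positive charge, and N3 is triply bonded to C1. C8 is doubly bonded to N4 and singly bonded to N9. The atoms run in a chain, N4, C8, N9, N3, C1, so a bond between its two ends closes a five-membered ring.

As drawn, from left to right, this step is a ring closure of an N-imidoyl nitrile imine to a 4H-1,2,4-triazole.

Which bonds does the drawing change? C1-N4 is the new bond. C8-N4 drops to a single bond and N9-C8 rises to a double bond. C1-N3, triple on the left, becomes a ring bond on the right. The methyl group, the cyclopropyl ring and the difluoromethyl group stay on their atoms.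

That leaves the energy of the change. How high is the saddle point between the two structures, and from which zero is its height counted? The setting, unless another is named: electronic energy, ωB97M-V/def2-TZVP//B3LYP-D3(BJ)/def2-SVP, the gas phase, with a barrier measured from the reactant at its lowest located minimum. The calculation finds a barrier that comes to 3.9 kcal/mol in electronic energy above the reactant at its lowest located minimum at ωB97M-V/def2-TZVP//B3LYP-D3(BJ)/def2-SVP in the gas phase.

Is that the only possible place to start the count? The path has a minimum of its own at the reactant end, and the count can begin there as well. That zero yields a barrier that comes to 3.3 kcal/mol in electronic energy above the minimum at the reactant end of the path at ωB97M-V/def2-TZVP//B3LYP-D3(BJ)/def2-SVP in the gas phase.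

What happens to the barrier when the structures stay untouched and only the method for their energies changes? With the saddle point and the minima on both sides kept as optimised at B3LYP-D3(BJ)/def2-SVP, the barrier in electronic energy above the reactant at its lowest located minimum in the gas phase comes to 3.9 kcal/mol at B3LYP-D3(BJ)/def2-SVP, 4.4 kcal/mol at PBE0-D3(BJ)/def2-SVP, 5.5 kcal/mol at PBE0-D3(BJ)/def2-TZVP, 5.0 kcal/mol at ωB97X-D/def2-TZVP and 3.9 kcal/mol at ωB97M-V/def2-TZVP.

How does each of these values stand against the level of the geometry itself? The comparison can be taken one change at a time. To begin with, in electronic energy in the gas phase, the change from B3LYP-D3(BJ)/def2-SVP to PBE0-D3(BJ)/def2-SVP//B3LYP-D3(BJ)/def2-SVP moves the barrier, counted from the reactant at its lowest located minimum, by 0.5 kcal/mol: the two values count as about the same. Next, in electronic energy in the gas phase, the change from B3LYP-D3(BJ)/def2-SVP to PBE0-D3(BJ)/def2-TZVP//B3LYP-D3(BJ)/def2-SVP raises the barrier, counted from the reactant at its lowest located minimum, by 1.6 kcal/mol. Then, in electronic energy in the gas phase, the change from B3LYP-D3(BJ)/def2-SVP to ωB97X-D/def2-TZVP//B3LYP-D3(BJ)/def2-SVP raises the barrier, counted from the reactant at its lowest located minimum, by 1.1 kcal/mol.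

Does a surrounding continuum move the barrier away from its gas-phase value? Four models answer this, in two pairs. Going from the gas phase to a conductor-like polarizable continuum model of acetonitrile at B3LYP-D3(BJ)/def2-SVP, in electronic energy, moves the barrier, counted from the reactant at its lowest located minimum, by 0.2 kcal/mol: the two values count as about the same, and going from the gas phase to the SMD (solvation model based on density) continuum model of acetonitrile at B3LYP-D3(BJ)/def2-SVP, in electronic energy, moves the barrier, counted from the reactant at its lowest located minimum, by 0.2 kcal/mol: the two values count as about the same. With the second pair, going from the gas phase to a conductor-like polarizable continuum model of toluene at B3LYP-D3(BJ)/def2-SVP, in electronic energy, moves the barrier, counted from the reactant at its lowest located minimum, by 0.1 kcal/mol: the two values count as about the same, and going from the gas phase to the SMD (solvation model based on density) continuum model of toluene at B3LYP-D3(BJ)/def2-SVP, in electronic energy, moves the barrier, counted from the reactant at its lowest located minimum, by 0.1 kcal/mol: the two values count as about the same.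

One question remains: where does the step lead, once C1-N4 has closed the ring?

The step shows a reaction energy of -59.6 kcal/mol in electronic energy between the minima at the two ends of the path at B3LYP-D3(BJ)/def2-SVP in the gas phase. It also has a reaction energy of -66.8 kcal/mol in electronic energy between the minima at the two ends of the path at ωB97M-V/def2-TZVP//B3LYP-D3(BJ)/def2-SVP in the gas phase.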